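Start with the drawing: `CO/[CH:7]=[CH:4]/[CH2:8][B:3](Cl)Cl>>CO[C@@H:7]([CH:4]=[CH2:8])[B:3](Cl)Cl`. On the left, B3 carries two chlorines and sits on the methylene carbon C8. C8 is joined to C4, and C4 is joined by a double bond to C7, which carries the methoxy group. On the right, B3 sits on C7, so one carbon now holds both the methoxy group and the boron, and C8 is the bare end of a vinyl group. The B3-C7 bond forms and the B3-C8 bond breaks. C8-C4 rises to a double bond and C4-C7 drops to a single bond.

The step drawn here, read from left to right, is a 1,3-borotropic shift of an allylboron compound.

What I want from a calculation here is plain. How high is the climb from the left-hand structure to the saddle point? Which number deserves the name barrier, when one saddle point can be quoted in several kinds of energy? And where does the step end up relative to its start?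

Barriers are counted from the reactant at its lowest located minimum; unless something else is named they are given in electronic energy, in the gas phase, at ωB97M-V/def2-TZVP//B3LYP-D3(BJ)/def2-SVP. Bare electronic energy comes first, and the calculation gives a 30.9 kcal/mol barrier in electronic energy above the reactant at its lowest located minimum at ωB97M-V/def2-TZVP//B3LYP-D3(BJ)/def2-SVP in the gas phase.

Zero-point energy is the vibrational energy that a molecule keeps even in its lowest state. With that term included, the saddle point carries a 30.1 kcal/mol barrier in electronic energy with zero-point energy above the reactant at its lowest located minimum at ωB97M-V/def2-TZVP//B3LYP-D3(BJ)/def2-SVP in the gas phase. Enthalpy is the next rung on the ladder, and there the same saddle point carries a 29.6 kcal/mol barrier in enthalpy above the reactant at its lowest located minimum at ωB97M-V/def2-TZVP//B3LYP-D3(BJ)/def2-SVP in the gas phase.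

Free energy comes next, and the harmonic treatment gives a 32.0 kcal/mol barrier in free energy (harmonic, 1 atm) above the reactant at its lowest located minimum at ωB97M-V/def2-TZVP//B3LYP-D3(BJ)/def2-SVP in the gas phase. The handling of the low modes is a choice of its own, and the Grimme treatment gives a 31.0 kcal/mol barrier in free energy (low modes after Grimme, 1 atm) above the reactant at its lowest located minimum at ωB97M-V/def2-TZVP//B3LYP-D3(BJ)/def2-SVP in the gas phase.

Then comes the standard state. Changing it with harmonic modes gives a 32.0 kcal/mol barrier in free energy (harmonic, 1 M) above the reactant at its lowest located minimum at ωB97M-V/def2-TZVP//B3LYP-D3(BJ)/def2-SVP in the gas phase. Making the same change with the low modes after Grimme gives a 31.0 kcal/mol barrier in free energy (low modes after Grimme, 1 M) above the reactant at its lowest located minimum at ωB97M-V/def2-TZVP//B3LYP-D3(BJ)/def2-SVP in the gas phase.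

That leaves the question of where the step leads, with the boron on the methoxy carbon. The step has a reaction energy of 12.5 kcal/mol in electronic energy between the minima at the two ends of the path at ωB97M-V/def2-TZVP//B3LYP-D3(BJ)/def2-SVP in the gas phase. The path shows a reaction energy of 13.4 kcal/mol in electronic energy between the minima at the two ends of the path at B3LYP-D3(BJ)/def2-SVP in the gas phase.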